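A: Start from `C/[C:6](N)=[CH:3]\[C:2](O)=[CH:9]/N`. C6 carries a methyl group and an amino group, C3 only a hydrogen, C2 a hydroxyl group, and C9 a hydrogen and an amino group. C6 and C9 are the two ends of a chain of four carbons.

B: And the product?

A: `C[C:6]1(N)[CH:3]=[C:2](O)[CH:9]1N`. The C6-C9 bond forms, so the chain closes to a carbocycle. In the drawing C6-C3 drops to a single bond, C2-C3 rises to a double bond, and C2-C9 drops to a single bond.

B: Then at the saddle point the reacting atoms form a ring of four atoms: C6, C3, C2, C9. Where were the structures optimised?

A: The saddle point and the minima on both sides were optimised at B3LYP-D3(BJ)/def2-SVP in the gas phase. Every other level is a single point on those structures.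

B: Then what is open is this. How high is the barrier, and how much does the number move when the level changes? State your convention before any energy.

A: Here it is: barriers are counted from the minimum at the reactant end of the path; unless something else is named they are given in electronic energy, in the gas phase, at B3LYP-D3(BJ)/def2-SVP.

B: Go on, one level after another.

A: For this ring closure the barrier in electronic energy above the minimum at the reactant end of the path in the gas phase, always with the saddle point and the minima on both sides as optimised at B3LYP-D3(BJ)/def2-SVP, comes to 39.6 kcal/mol at B3LYP-D3(BJ)/def2-SVP, 40.4 kcal/mol at B3LYP/def2-SVP, 42.4 kcal/mol at M06-2X/def2-TZVP and 40.9 kcal/mol at ωB97M-V/def2-TZVP.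

B: What about the reaction energy between the two minima?

A: At the level of the optimisation the calculation finds an 11.5 kcal/mol reaction energy in electronic energy between the minima at the two ends of the path at B3LYP-D3(BJ)/def2-SVP in the gas phase. Leaving out the dispersion term we get an 11.5 kcal/mol reaction energy in electronic energy between the minima at the two ends of the path at B3LYP/def2-SVP//B3LYP-D3(BJ)/def2-SVP in the gas phase. The third level returns a 9.7 kcal/mol reaction energy in electronic energy between the minima at the two ends of the path at M06-2X/def2-TZVP//B3LYP-D3(BJ)/def2-SVP in the gas phase. The fourth yields a 6.7 kcal/mol reaction energy in electronic energy between the minima at the two ends of the path at ωB97M-V/def2-TZVP//B3LYP-D3(BJ)/def2-SVP in the gas phase.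

B: Now the shifts of the barrier against the level of the optimisation, in the same order. What does the dispersion term do?

A: As for that term, at B3LYP-D3(BJ)/def2-SVP, in electronic energy, the D3(BJ) dispersion term moves the barrier, counted from the minimum at the reactant end of the path, by 0.8 kcal/mol, which counts as about the same.

B: And the two single points with the other basis set?

A: For the one, going from B3LYP-D3(BJ)/def2-SVP to M06-2X/def2-TZVP//B3LYP-D3(BJ)/def2-SVP, in electronic energy in the gas phase, raises the barrier, counted from the minimum at the reactant end of the path, by 2.8 kcal/mol.

B: And the other?

A: There, going from B3LYP-D3(BJ)/def2-SVP to ωB97M-V/def2-TZVP//B3LYP-D3(BJ)/def2-SVP, in electronic energy in the gas phase, raises the barrier, counted from the minimum at the reactant end of the path, by 1.3 kcal/mol.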